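`C1CCC([C@@H:8]([CH:1]=[CH2:5])[S:2][C:7]#[N:9])C1>>C1CCC(/[CH:8]=[CH:1]/[CH2:5][N:9]=[C:7]=[S:2])C1`

`c1coc([C@H:8]([CH:1]=[CH2:5])[S:2][C:7]#[N:9])n1>>c1coc(/[CH:8]=[CH:1]/[CH2:5][N:9]=[C:7]=[S:2])n1`

Read from left to right, both reactions drawn here are of one class: each is a [3,3]-sigmatropic rearrangement of an allylic cyanate or thiocyanate to an isocyanate or isothiocyanate.

The single change is the group on C8: a saturated five-carbon ring in the cyclopentyl member, and in the oxazol-2-yl member a five-membered ring of three carbons, one nitrogen and one oxygen, attached through the ring carbon bonded to both heteroatoms. Note to self: that group stands directly on a reacting atom, and C8 is one end of the bond that breaks. Each starting molecule is an allylic thiocyanate. Besides the varied group, C8 carries one hydrogen, the vinyl group made of C1 and C5, and the thiocyanate group, where S2 is bonded to C8, then C7, then the terminal N9.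

The labels and bond changes are the same for both members. N9-C5 forms and S2-C8 breaks. C7-S2 rises to a double bond, N9-C7 goes from triple to double, C8-C1 rises to a double bond, and C1-C5 drops to a single bond. Each product is an allylic isothiocyanate: C5 is now a methylene carbon bonded to N9, and the varied group sits on C8 of a trans double bond. C8 is a stereocentre in each reactant and is none in the product.

The barriers are told in electronic energy, all of them at B3LYP-D3(BJ)/def2-SVP; the energies in both media rest on the geometries optimised in the gas phase; at 1.0 kcal/mol or less a gap counts as too close to call; the two barriers have one kind of zero: the reactant at its lowest located minimum.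

In the gas phase the barrier is 16.3 kcal/mol for the cyclopentyl member and 10.7 kcal/mol for the oxazol-2-yl member, a gap of 5.6 kcal/mol with the oxazol-2-yl member as the lower.

The cyclopentyl member's barrier stands at 15.8 kcal/mol and the oxazol-2-yl member's at 10.3 kcal/mol in a conductor-like polarizable continuum model of toluene; between the two lies a gap of 5.5 kcal/mol, the oxazol-2-yl member being the lower.

The cyclopentyl member's barrier moves by -0.5 kcal/mol from the gas phase to the conductor-like model of toluene, the oxazol-2-yl member's by -0.4 kcal/mol: the gap (the oxazol-2-yl member's barrier less the cyclopentyl member's) goes from -5.6 kcal/mol to -5.5 kcal/mol and so moves by 0.1 kcal/mol.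

Among 206 counted pairs that 148 reactions of the class form, a barrier's move has a median size of 0.6 kcal/mol, a gap's move one of 0.4 kcal/mol, and eight of ten gaps move by no more than 1.1 kcal/mol; the order that is called in the gas phase, in 141 pairs, stands in the conductor-like model of toluene in 137, is turned round in none and is too close to call in 4; the count holds this pair too.

When a further pair of the class is taken up, the gap in the conductor-like model of toluene is estimated as the gap in the gas phase, plus or minus 1.1 kcal/mol in eight cases of ten; against a gap's 0.4 kcal/mol, a barrier's own median move is 0.6 kcal/mol: more, but not twice as much; what is counted is how the change of medium carries through a pair, not the error of the continuum model.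

This pair's gap moves by 0.1 kcal/mol, within the 1.1 kcal/mol that eight of ten keep; and the order stands: the lower barrier is the oxazol-2-yl member's in the gas phase and in the conductor-like model of toluene.

How often such an estimate holds was counted on some computed cases of the class; for further cases it may hold less often.

B3LYP-D3(BJ)/def2-SVP puts the gas-phase barriers too low: on the same geometries ωB97M-V/def2-TZVP gives 24.8 kcal/mol for the cyclopentyl member and 22.2 kcal/mol for the oxazol-2-yl member.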